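Let us put the step on the board and read it slowly: `C[Si](C)(C)C[N:4]=[N+:2]=[N-:9].O=[N+]([O-])[CH:7]=[CH2:1]>>C[Si](C)(C)C[N:4]1[N:2]=[N:9][CH2:1][C@@H:7]1[N+](=O)[O-]`. The forecaster reasoned that the nitro group should pull electron density out of the carbon-carbon double bond. The step drawn here, read from left to right, is a 1,3-dipolar cycloaddition of an azide to an alkene. Partner A is `C[Si](C)(C)C[N:4]=[N+:2]=[N-:9]`, which bears N2, N4 and N9, and partner B is `[CH2:1]=[CH:7][N+](=O)[O-]`, which bears C1 and C7.

Let us go through the labels. N4 is the nitrogen that carries the trimethylsilylmethyl group, N2 is the central nitrogen of the chain, and N9 is the terminal one. C7 carries the nitro group, and C1 is the bare methylene end. On the right of the arrow two bonds have formed, N4-C7 and N9-C1, so a ring of five atoms closes: N4, N2, N9, C1 and C7. C7-C1 drops to a single bond in that ring, and N4-N2 drops to a single bond too. The nitro group ends up on C7, the ring carbon bonded to N4.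

From that first thought the forecaster inferred that the filled orbital of partner A should feed the empty orbital of partner B. The forecaster mistook N9 for the nucleophilic end of the azide, which is in fact the substituted nitrogen, N4. It expected C1 to be the electrophilic site of the alkene. The forecaster concluded that N9-C1 should be the shorter contact at the transition state and that N4-C7 should be the longer one. It guessed a length for each of them.

What should the climb look like? The forecaster reasoned that the nitro group should bring down the barrier of the addition. It guessed a value for the enthalpy climb from the complex of the two partners. The forecaster pictured both bonds still long at the saddle point and the azide only partly bent. It concluded that the transition state should lie midway along the path.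

With those guesses on the board, we turn to the calculation and stay at the saddle point. The optimised structure has N4-C7 measuring 2.14 Å at the transition state. The forecast of 2.42 Å for N4-C7 turned out 0.28 Å too long. The other contact on the board is N9-C1 measuring 2.03 Å. The forecast of 2.08 Å for N9-C1 turned out 0.05 Å too long, which counts as a hit. We keep the finished ring in view as a yardstick, and there the path ends with N4-C7 measuring 1.43 Å at the product end of the path and N9-C1 measuring 1.48 Å.

Lengths are one ruler, and bond orders are another. Charges are IAO charges and bond orders are Wiberg bond orders in the IAO basis, at B3LYP-D3(BJ)/def2-SVP. Does the path hold a stop on the way to the ring? Along the path the bonds change in one stage. At the saddle point we read N4-C7 with a bond order of 0.32 at the transition state and N9-C1 with a bond order of 0.43. Inside the two old frameworks we read N4-N2 with a bond order of 1.48, C7-C1 with a bond order of 1.48 and N2-N9 with a bond order of 2.03.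

How far has each new bond come on this scale? N4-C7 has made 30% of its change in bond order, and N9-C1 has made 42% of its change in bond order. The two forming bonds have made 36% of their change in bond order on average. The same structure carries a synchronicity of 0.83 at the transition state. On its position along the path, the blind forecast that the transition state would be central does not hold: the saddle point is early.

What about the flow of charge between the partners? Partner A has given up 0.06 e of charge at the transition state, and partner B has taken up 0.06 e of charge at the transition state. Looking at single atoms, the path takes us from -0.27 e on N4 at the reactant end of the path to -0.16 e on N4 at the transition state. It also takes us from -0.23 e on C1 at the reactant end of the path to -0.27 e on C1 at the transition state.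

The frontier orbitals go up beside those charges. Partner A offers the HOMO of partner A at -6.5 eV at B3LYP-D3(BJ)/def2-SVP and the LUMO of partner A at -0.6 eV at B3LYP-D3(BJ)/def2-SVP. Partner B offers the HOMO of partner B at -8.2 eV at B3LYP-D3(BJ)/def2-SVP and the LUMO of partner B at -2.7 eV at B3LYP-D3(BJ)/def2-SVP. The gap from the HOMO of partner B to the LUMO of partner A at B3LYP-D3(BJ)/def2-SVP, 7.6 eV, is larger than the gap from the HOMO of partner A to the LUMO of partner B at B3LYP-D3(BJ)/def2-SVP, 3.8 eV.

Energies are the last thing we write up. The level is PBE0-D3(BJ)/def2-TZVP//B3LYP-D3(BJ)/def2-SVP in the gas phase, the energies are given in enthalpy and a barrier is counted from the complex of the two partners, unless something else is named. We begin with what the two partners pay to reach the saddle geometry, and the electronic distortion energy of partner A at B3LYP-D3(BJ)/def2-SVP in the gas phase, 23.0 kcal/mol, is larger than that of partner B, 7.7 kcal/mol. Set against that payment stands an electronic interaction energy of -23.9 kcal/mol between the two distorted partners at the transition state at B3LYP-D3(BJ)/def2-SVP in the gas phase. Over the whole path we note a reaction energy that comes to -26.9 kcal/mol in enthalpy between the minima at the two ends of the path at PBE0-D3(BJ)/def2-TZVP//B3LYP-D3(BJ)/def2-SVP in the gas phase.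

We close on the climb from the complex of the two partners. Level after level on the same structures (the saddle point and the minima on both sides, from B3LYP-D3(BJ)/def2-SVP), the barrier in enthalpy above the complex of the two partners in the gas phase reads 14.7 kcal/mol at B3LYP-D3(BJ)/def2-SVP, 17.2 kcal/mol at B3LYP-D3(BJ)/def2-TZVP, 21.2 kcal/mol at M06-2X/def2-TZVP, 19.1 kcal/mol at ωB97M-V/def2-TZVP and 14.9 kcal/mol at PBE0-D3(BJ)/def2-TZVP. The blind forecast of 16.0 kcal/mol for the barrier in enthalpy above the complex of the two partners at PBE0-D3(BJ)/def2-TZVP//B3LYP-D3(BJ)/def2-SVP in the gas phase turned out 1.1 kcal/mol too high, which counts as a hit.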